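Bonds first, and I read them off `O=C1NC(=O)[C@](c2c(OC[CH:6]=[CH2:7])[c:1]c(cc2)-c2cc3ccccc3cc2)(O1)C>>C1[C@@H:6]([c:1]2c(ccc([C@@]3(C)C(=O)NC(=O)O3)c2O1)-c1ccc2c(c1)cccc2)[CH2:7]`. C6-C1 forms. Nothing breaks as drawn. C7-C6 becomes a single bond. The drawing shows an attack of an aryl radical on an allyl group that closes a five-membered ring.

Now the atoms around those bonds. C1 is a carbon of the benzene ring and carries no hydrogen. One neighbour of C1 holds the naphthyl group. The other neighbour holds the oxygen of the allyl chain. From that oxygen the chain runs through a methylene group to C6. C6 carries one hydrogen, and C7 carries two. So C1 and C6 are linked through three atoms. One carbon further round the benzene ring stands the second ring, with its methyl group and its two carbonyl groups. In the product the radical carbon is C7, bonded to C6.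

What is open? How far apart are C1 and C6 in the transition structure? What has happened to C7-C6 there? What is the barrier? Where does the step end?

I begin with the alkene, which has C7-C6 at 1.32 Å at the reactant end of the path. Now the two bonds at the top. The calculation returns a C6-C1 length of 2.33 Å in the transition state, next to a C7-C6 distance of 1.34 Å at the transition state. I write down the other side as well. The computed structure shows C6-C1 measuring 1.52 Å in the path's last minimum, with C7-C6 measuring 1.48 Å at the path's end.

Now I turn to energy. For what comes next, the zero is the path's first minimum, in gas-phase electronic energy. Both energies and geometries were computed with OrbMol v2, which is a neural network potential. I take the height of the climb. This step has a barrier of 2.4 kcal/mol. And where it ends, I settle that too: this step has a reaction energy of -34.1 kcal/mol, between the two end minima. The path began from a single initial conformer. The potential imitates ωB97M-V in def2-TZVPD.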